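`N#CC[C:1](CC#N)=[S+:3][O-:6].C[C:5]#[C:8]Br`

C1 of `N#CC[C:1](CC#N)=[S+:3][O-:6]` carries two cyanomethyl groups and a double bond to S3. S3 has a positive charge and O6 a negative one. C5 of `C[C:5]#[C:8]Br` carries a methyl group and C8 a bromine, with a triple bond between them. With labels, the step reads `N#CC[C:1](CC#N)=[S+:3][O-:6].C[C:5]#[C:8]Br>>C[C:5]1=[C:8](Br)[C:1](CC#N)(CC#N)[S:3][O:6]1`.

The step drawn here, read from left to right, is a 1,3-dipolar cycloaddition of a sulfine (a thiocarbonyl oxide) to an alkyne.

The new bond C1-C8 forms at one end and O6-C5 forms at the other, and C1-S3 drops to a single bond. The product `C[C:5]1=[C:8](Br)[C:1](CC#N)(CC#N)[S:3][O:6]1` keeps a double bond between C5 and C8 inside a five-membered ring.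

The forecaster reasoned that the cyano groups would pull density out of the sulfine and make it a better acceptor. The forecaster argued that the bromine should polarize the triple bond to make C8 the nucleophilic end and C5 the electrophilic end. That would suit the bonds as drawn. The forecaster assumed the sulfine to be a moderate dipole. It also expected the triple bond to resist bending at both ends. The forecaster judged that these points would fix the height of the barrier.

For the overall energy, the forecaster reasoned that two new sigma bonds to carbon would more than pay for the alkyne pi bond and the carbon-sulfur pi bond. It expected the weak sulfur-oxygen single bond of the ring to hold the energy release down. The forecaster pictured a clearly downhill step of no extreme size.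

Now the height of the climb. What follows is electronic energy at ωB97M-V/def2-TZVP on geometries from B3LYP-D3(BJ)/def2-SVP in the gas phase wherever nothing else is named, with each barrier counted from the separated molecules. For this saddle point the calculation has a barrier of 20.9 kcal/mol in electronic energy above the separated molecules at ωB97M-V/def2-TZVP//B3LYP-D3(BJ)/def2-SVP in the gas phase. The blind forecast of 21.0 kcal/mol for the barrier in electronic energy above the separated molecules at ωB97M-V/def2-TZVP//B3LYP-D3(BJ)/def2-SVP in the gas phase lies 0.1 kcal/mol over the calculated value and counts as a hit.

The two partners can also sit together before they react. Counting from there yields a barrier of 27.7 kcal/mol in electronic energy above the complex of the two partners at ωB97M-V/def2-TZVP//B3LYP-D3(BJ)/def2-SVP in the gas phase.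

How far apart do the two zeros lie? Counted from the complex of the two partners the barrier in electronic energy at B3LYP-D3(BJ)/def2-SVP in the gas phase is 9.7 kcal/mol higher than counted from the separated molecules. Keep basis-set superposition in mind: with a double-zeta basis, partners that sit close use each other's basis functions, so the complex and the saddle point both come out a few kcal/mol too low relative to the separated molecules.

Next, the same structures go through other methods. Keeping the structures of the saddle point and of the minima on both sides as B3LYP-D3(BJ)/def2-SVP gave them, the barrier in electronic energy above the separated molecules in the gas phase is 10.3 kcal/mol at B3LYP-D3(BJ)/def2-SVP, 15.0 kcal/mol at M06-2X/6-31G(d), 11.0 kcal/mol at PBE0-D3(BJ)/def2-SVP and 20.9 kcal/mol at ωB97M-V/def2-TZVP. Taking the methods one at a time, set against B3LYP-D3(BJ)/def2-SVP, M06-2X/6-31G(d)//B3LYP-D3(BJ)/def2-SVP raises the barrier, counted from the separated molecules, by 4.6 kcal/mol, both in electronic energy in the gas phase. Next in line, set against B3LYP-D3(BJ)/def2-SVP, PBE0-D3(BJ)/def2-SVP//B3LYP-D3(BJ)/def2-SVP moves the barrier, counted from the separated molecules, by 0.7 kcal/mol, which counts as about the same, both in electronic energy in the gas phase.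

That leaves the far end of the step, the product. The reaction delivers a reaction energy in electronic energy between the separate, relaxed molecules of the two sides at ωB97M-V/def2-TZVP//B3LYP-D3(BJ)/def2-SVP in the gas phase that comes to -60.1 kcal/mol. The blind forecast of -35.0 kcal/mol for the reaction energy in electronic energy between the separate, relaxed molecules of the two sides at ωB97M-V/def2-TZVP//B3LYP-D3(BJ)/def2-SVP in the gas phase lies 25.1 kcal/mol over the calculated value. The path has a reaction energy in electronic energy between the minima at the two ends of the path at ωB97M-V/def2-TZVP//B3LYP-D3(BJ)/def2-SVP in the gas phase that comes to -51.9 kcal/mol. It also carries a reaction energy in electronic energy between the minima at the two ends of the path at B3LYP-D3(BJ)/def2-SVP in the gas phase that comes to -59.6 kcal/mol.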